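`C[C:3](=O)[O:8]/[C:4](C)=[CH:5]\[C:6](C)=[N:2]\C1CC1`

Make N2-C3, break O8-C3: those are the two bonds to track in `C[C:3](=O)[O:8]/[C:4](C)=[CH:5]\[C:6](C)=[N:2]\C1CC1>>C[C:3](=O)[N:2](C1CC1)/[C:6](C)=[CH:5]\[C:4](C)=[O:8]`.

The step drawn here, read from left to right, is a 1,5-shift of an acyl group from oxygen to nitrogen.

Reactant as drawn: one molecule, an enol ester and an imine joined in a single open-chain backbone. Read from oxygen to nitrogen, the backbone runs O8, C4, C5, C6, N2, five atoms in a row. O8 is the ester oxygen, bonded to C3 on one side and C4 on the other. C3 is the acetyl carbon, and it also bears a methyl group and a carbonyl oxygen, neither of them labelled. C4 bears a methyl group and has a double bond to C5. C5 bears one hydrogen. C6 bears a methyl group as well and has a double bond to N2. N2 bears a cyclopropyl group, a three-membered carbon ring that stands unchanged on both sides of the arrow. Across the C4-C5 double bond, O8 and C6 are drawn cis. Across the C6-N2 double bond, the cyclopropyl group is drawn trans to C5. Both structures are neutral, with no formal charges.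

Now the changes, all in the same step. N2-C3 forms and O8-C3 breaks. Along the backbone, C6-C5 rises to a double bond, C5-C4 drops to a single bond, C4-O8 rises to a double bond, and N2-C6 drops to a single bond.

What is new in the product: N2 is an amide nitrogen bearing the acetyl group, the cyclopropyl group and C6, and O8 is a ketone oxygen on C4. N2 and C4 are drawn cis across the new double bond.

Counted from the reactant at its lowest located minimum; in this class one molecule passes through the saddle point; all at B3LYP-D3(BJ)/def2-SVP, geometries and harmonic frequencies too, as an ideal gas at 298.15 K and 1 atm.

From electronic to Gibbs free energy a barrier adds three changes: zero-point energy, thermal enthalpy, and entropy times minus the temperature.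

In electronic energy 8.2 kcal/mol, in free energy 9.9 kcal/mol: this reaction's correction comes to +1.7 kcal/mol.

The entropy term alone comes to +2.5 kcal/mol: a single molecule keeps its translation and nearly all its rotation on the way to the saddle point.

96 reactions of the class are counted: their median correction is +2.0 kcal/mol, and four of five run from +1.2 kcal/mol to +2.5 kcal/mol; here it lies inside that range.

For a further reaction of the class: its electronic barrier plus 2.0 kcal/mol, margin 0.8 kcal/mol: enough in at least four of five counted reactions.

Here: 10.2 kcal/mol by the sum, 9.9 kcal/mol by the calculation: 0.3 kcal/mol apart, inside the margin.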